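`C[N:9]=[CH2:5].C/[CH:6]=[CH:3]\C`

The bonds at stake are C5-C6, N9-C3, C3-C6 and C5-N9, with the labels of `C[N:9]=[CH2:5].C/[CH:6]=[CH:3]\C>>C[N:9]1[CH2:5][CH:6](C)[CH:3]1C`. This step is classed by the bonds that change in it: a carbon-carbon bond forms, a carbon-nitrogen bond forms, a carbon-carbon double bond becomes a single bond and a carbon-nitrogen double bond becomes a single bond; the other members are steps that start from two molecules, taken from a public data set and computed anew, that share this pattern. In the steps of one class the same bonds change and the same ones share an atom; the members have at most 10 non-hydrogen atoms.

What are the two molecules? `C[N:9]=[CH2:5]` is an imine: its double bond joins N9 to C5, N9 carries a methyl group, and C5 is a methylene end with two hydrogens. `C/[CH:6]=[CH:3]\C` is an alkene: its double bond joins C3 to C6, each of these two carbons carries one methyl group and one hydrogen, and the two methyl groups stand on the same side of the double bond as drawn.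

Which atom meets which? The methylene end C5 bonds to C6 of the alkene: C5-C6 forms. The nitrogen N9 bonds to C3: N9-C3 forms. At the saddle point the reacting atoms N9, C5, C6 and C3 form a ring of four atoms.

What becomes of the two double bonds? C3-C6 drops to a single bond, and C5-N9 drops to a single bond. No pair of atoms comes apart in this step.

What is new in the product? `C[CH:6]1[CH2:5][N:9](C)[CH:3]1C` holds a ring of four atoms, closed by the two new bonds. N9 now bears its methyl group, C5 and C3. C5 bears its two hydrogens, N9 and C6. C3 and C6 each bear a methyl group, a hydrogen and two ring neighbours.

The two barriers are taken from the separated molecules; one level serves throughout, B3LYP-D3(BJ)/def2-SVP, for geometries and harmonic frequencies too; free energies are for ideal gases at 1 atm each, 298.15 K; in this class two molecules meet at the saddle point. To the electronic barrier are added the changes in zero-point energy and thermal enthalpy and the entropy term, which is minus the temperature times the change in entropy. For this step the calculation gives 63.9 kcal/mol in electronic energy and 75.4 kcal/mol in free energy: its correction is +11.5 kcal/mol. Two molecules become one unit at the saddle point, so free motion turns into vibration: the entropy term alone comes to +12.0 kcal/mol. +13.4 kcal/mol is the median correction over 82 of the class's steps, and +12.1 kcal/mol to +14.4 kcal/mol holds four in five of them; the step told here lies under that range. Adding 13.4 kcal/mol to the electronic barrier of each of these steps gave the one in free energy to within 1.3 kcal/mol in at least four cases in five: the margin to keep. Here: 63.9 kcal/mol plus 13.4 kcal/mol makes 77.3 kcal/mol, against 75.4 kcal/mol computed: 1.9 kcal/mol apart, outside the margin.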